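Which bonds change, and between which labelled atoms, in the step `C[CH2:1][N:9](O)[CH:3]=[O:4]>>C[CH2:1][O:4]/[CH:3]=[N:9]/O`?

The ring of atoms in which the bonds change is a ring of four at the saddle point, made up of C1, N9, C3 and O4. Sorted by what happens to the bonds, this step stands with steps that start from one molecule, from two public data sets, recomputed at one level, in which likewise a carbon-oxygen bond forms, a carbon-nitrogen bond breaks, a carbon-nitrogen single bond becomes a double bond and a carbon-oxygen double bond becomes a single bond. Of a structure only the changing bonds, and which of them have an atom in common, decide on membership; 10 non-hydrogen atoms is the largest member's size.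

The reactant, `C[CH2:1][N:9](O)[CH:3]=[O:4]`, is a formamide with two further groups on its nitrogen. As drawn, N9 has three neighbours: a hydroxyl group, the formyl carbon C3 and the methylene carbon C1 of an ethyl group. C1 bears two hydrogens and the methyl group of that ethyl. C3 bears one hydrogen and is doubly bonded to the oxygen O4, which has no other neighbour. Every atom is uncharged as drawn, and the molecule holds no ring. C1-N9 breaks and C1-O4 forms: the ethyl group leaves nitrogen for oxygen. In the same step, C3-O4 drops to a single bond and N9-C3 rises to a double bond. The product, `C[CH2:1][O:4]/[CH:3]=[N:9]/O`, has an ethoxy group on C3, with O4 now bearing the two carbons C1 and C3, and a new double bond from C3 to N9, which bears the hydroxyl group.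

In this class one molecule passes through the saddle point; its barriers here are measured from the minimum at the reactant end of the path, at B3LYP-D3(BJ)/def2-SVP, gas phase, on that level's own geometries and harmonic frequencies. Vibrations keep half a quantum each even at absolute zero: the zero-point energy; its change on the way to the saddle point goes into the barrier. In electronic energy the barrier is 69.1 kcal/mol, with zero-point energy 66.5 kcal/mol: this step's correction comes to -2.6 kcal/mol. Counted over 111 of the class's steps, the correction has a median of -2.5 kcal/mol; the middle four fifths reach from -2.8 kcal/mol to -1.6 kcal/mol; the step told here lies inside that range. On a further step of the class take 2.5 kcal/mol off the electronic barrier and keep a margin of 0.9 kcal/mol: that held in at least four of five counted steps. On this step the rule predicts 66.6 kcal/mol, the calculation finds 66.5 kcal/mol, 0.1 kcal/mol away, inside the margin.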